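Question: how high is the barrier of the step `C[C@H:5]1[S:7][CH:4]=[C:6]1C(F)(F)F>>C/[CH:5]=[C:6](\C(F)(F)F)[CH:4]=[S:7]`, and from which starting point, at which level and in which medium is that number counted?

The reactant `C[C@H:5]1[S:7][CH:4]=[C:6]1C(F)(F)F` is a four-membered ring of three carbons and one sulfur. C5 carries a methyl group and a hydrogen and is a stereocentre as drawn. C6, its neighbour, carries the trifluoromethyl group, and C4 carries a single hydrogen. S7 links C4 and C5. Of the ring bonds, S7-C5 breaks. Then S7-C4 rises to a double bond, C4-C6 drops to a single bond and C6-C5 rises to a double bond. The ring is gone in the open chain `C/C=C(/C=S)C(F)(F)F`, where sulfur ends bonded to one carbon alone. The step drawn here, read from left to right, is a four-electron ring opening of a 2H-thiete.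

Several questions are open. How high does the saddle point stand? Does the figure move with the starting point of the count? How far does it move between levels, and between media? Where does the step end in energy?

For all that comes, the level is ωB97M-V/def2-TZVP//B3LYP-D3(BJ)/def2-SVP in the gas phase, the energies are given in electronic energy and a barrier is counted from the reactant at its lowest located minimum, unless something else is named. In the calculation the ring opening faces a barrier of 27.6 kcal/mol above the reactant at its lowest located minimum, in electronic energy at ωB97M-V/def2-TZVP//B3LYP-D3(BJ)/def2-SVP in the gas phase.

The count can also begin elsewhere, at the minimum at the reactant end of the path, a starting point of its own. From there the same saddle point has a barrier of 27.7 kcal/mol above the minimum at the reactant end of the path, in electronic energy at ωB97M-V/def2-TZVP//B3LYP-D3(BJ)/def2-SVP in the gas phase.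

Now keep the geometries and change only the method that supplies the energy. One set of structures, the saddle point and the minima on both sides as optimised at B3LYP-D3(BJ)/def2-SVP, gives a barrier in electronic energy above the reactant at its lowest located minimum in the gas phase of 21.5 kcal/mol at B3LYP-D3(BJ)/def2-SVP, 26.3 kcal/mol at PBE0-D3(BJ)/def2-TZVP, 28.0 kcal/mol at ωB97X-D/def2-TZVP and 27.6 kcal/mol at ωB97M-V/def2-TZVP. The gap to the geometry's own level can also be stated directly for two of these methods. Here, set against B3LYP-D3(BJ)/def2-SVP, PBE0-D3(BJ)/def2-TZVP//B3LYP-D3(BJ)/def2-SVP raises the barrier, counted from the reactant at its lowest located minimum, by 4.8 kcal/mol; both barriers are in electronic energy in the gas phase. In the same way, set against B3LYP-D3(BJ)/def2-SVP, ωB97X-D/def2-TZVP//B3LYP-D3(BJ)/def2-SVP raises the barrier, counted from the reactant at its lowest located minimum, by 6.5 kcal/mol; both barriers are in electronic energy in the gas phase.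

What happens when a continuum surrounds the molecule? The barrier, counted from the reactant at its lowest located minimum, falls by 1.1 kcal/mol on the way from the gas phase into a conductor-like polarizable continuum model of acetonitrile, at B3LYP-D3(BJ)/def2-SVP, in electronic energy. With the other model of that solvent, the barrier, counted from the reactant at its lowest located minimum, falls by 1.4 kcal/mol on the way from the gas phase into the SMD (solvation model based on density) continuum model of acetonitrile, at B3LYP-D3(BJ)/def2-SVP, in electronic energy. The remaining solvent comes next, again with two models. Here, the barrier, counted from the reactant at its lowest located minimum, moves by 0.5 kcal/mol on the way from the gas phase into a conductor-like polarizable continuum model of toluene, at B3LYP-D3(BJ)/def2-SVP, in electronic energy: the two values count as about the same. In its second model, the barrier, counted from the reactant at its lowest located minimum, moves by 0.8 kcal/mol on the way from the gas phase into the SMD (solvation model based on density) continuum model of toluene, at B3LYP-D3(BJ)/def2-SVP, in electronic energy: the two values count as about the same.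

Where does the step lead? The geometry's own level gives a -4.2 kcal/mol reaction energy between the minima at the two ends of the path, in electronic energy at B3LYP-D3(BJ)/def2-SVP in the gas phase. The ring opening has a 1.3 kcal/mol reaction energy between the minima at the two ends of the path, in electronic energy at ωB97M-V/def2-TZVP//B3LYP-D3(BJ)/def2-SVP in the gas phase.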